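In `CC(C)(OC(F)(F)F)[C:4]#[CH:5].C[BH:1]C>>CC(C)(OC(F)(F)F)/[CH:4]=[CH:5]/[B:1](C)C`, the new bonds C5-B1 and C4-H1 form and B1-H1 breaks. The step drawn here, read from left to right, is a hydroboration of an alkyne by a free monomeric borane, boron and hydrogen adding to one side over four centres. Partner A is `[CH:5]#[C:4]C(C)(C)OC(F)(F)F`, which bears C4 and C5, and partner B is `C[BH:1]C`, which bears B1 and H1. C5 is the terminal alkyne carbon and carries one hydrogen. C4 is joined to a carbon that bears two methyl groups and an oxygen, and that oxygen bears the trifluoromethyl group. B1 carries two methyl groups besides H1. C5-C4, a triple bond as drawn, stands as a double bond in the product. Boron ends up on the terminal carbon, and its hydrogen on the substituted carbon.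

What do these bonds look like at the saddle point? The optimised structure has C5-B1 at 1.86 Å and C4-H1 at 1.98 Å and B1-H1 at 1.23 Å at the transition state. For reference, the path begins with B1-H1 measuring 1.21 Å at the reactant end of the path and ends with C5-B1 measuring 1.56 Å at the product end of the path and C4-H1 measuring 1.10 Å. How far has each bond come along its change? The charges are IAO charges and the bond orders are of Wiberg's kind, in the IAO basis, at B3LYP-D3(BJ)/def2-SVP. The bond order of C5-B1 at the transition state, 0.45, is larger than that of C4-H1, 0.07. C5-B1 has covered 41% of the way to its product bond order at the transition state. C5-B1 is further along than B1-H1 at the transition state, and at the transition state, C4-H1 is less advanced than C5-B1. Where does this place the saddle point on the path? On average the three forming and breaking bonds stand at 21% of their change in bond order at the transition state, and the transition state is early.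

Which partner gives up electrons on the way there? Partner A has given up 0.24 e of charge at the transition state, and partner B has taken up 0.24 e of charge at the transition state. In the calculation, B1 carries a charge of 0.21 e on B1 at the reactant end of the path and a charge of 0.04 e on B1 at the transition state.

The energies come next. The level is ωB97M-V/def2-TZVP//B3LYP-D3(BJ)/def2-SVP in the gas phase, the energies are given in enthalpy and a barrier is counted from the separated molecules, unless something else is named. What does it cost to bend each partner into shape? The electronic distortion energy of partner B at B3LYP-D3(BJ)/def2-SVP in the gas phase, 15.5 kcal/mol, is larger than that of partner A, 4.3 kcal/mol. Set against this cost is an electronic interaction energy of -20.5 kcal/mol between the two distorted partners at the transition state at B3LYP-D3(BJ)/def2-SVP in the gas phase. How high is the barrier? The calculation gives a barrier of 1.7 kcal/mol in enthalpy above the separated molecules at ωB97M-V/def2-TZVP//B3LYP-D3(BJ)/def2-SVP in the gas phase. The climb also has a second measure, a barrier of 4.4 kcal/mol in enthalpy above the complex of the two partners at ωB97M-V/def2-TZVP//B3LYP-D3(BJ)/def2-SVP in the gas phase. Where does the step end? It ends with a -49.5 kcal/mol reaction energy in enthalpy between the separate, relaxed molecules of the two sides at ωB97M-V/def2-TZVP//B3LYP-D3(BJ)/def2-SVP in the gas phase.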